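`N[C@H:4]([OH:2])[C:5](O)(O)O`

Question: what does the reaction below do to its bonds, and between which named atoms? C4 carries an amino group, one hydrogen and a hydroxyl group made up of O2 and H2, and its neighbour C5 carries three hydroxyl groups. The reaction as drawn is `N[C@H:4]([OH:2])[C:5](O)(O)O>>O[CH:5](O)O.N[CH:4]=[O:2]`. Steps of two public data sets, computed anew, with the same pattern of forming, breaking and order-changing bonds between the same elements make up its class.

The reactant, `N[C@H:4]([OH:2])[C:5](O)(O)O`, is an open chain of two carbon atoms joined by the single bond C5-C4, with a stereocentre at C4 and no formal charge on any atom. It holds four oxygen atoms and one nitrogen atom. Of the oxygen atoms, O2 alone takes part in the change: the three on C5 keep their bonds to C5 and to their own hydrogens. The amino nitrogen keeps its bond to C4 and its two hydrogens, and the hydrogen on C4 stays in place.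

Four bonds change in this step. C5-C4 breaks, so the two carbon atoms part and the chain becomes two one-carbon molecules. O2-H2 breaks as well, and H2 is lost from O2. At the saddle point the reacting atoms H2, O2, C4 and C5 form a ring of four atoms. New in methanetriol, `O[CH:5](O)O`, is C5-H2: this bond forms, and C5 now bears the former H2 and the three hydroxyl groups. New in formamide, `N[CH:4]=[O:2]`, is the double bond at C4: C4-O2 rises to a double bond, and C4 now bears O2, the amino group and its hydrogen.

Counted from the minimum at the reactant end of the path: electronic energies, gas phase, geometries from B3LYP-D3(BJ)/def2-SVP throughout. -1.7 kcal/mol: by so much this step's barrier moves from M06-2X/def2-TZVP, 78.1 kcal/mol, to ωB97M-V/def2-TZVP, 76.4 kcal/mol. The 194 steps of its class computed alike show -0.3 kcal/mol in the median for that change, eight of ten between -1.2 kcal/mol and 0.0 kcal/mol: this step lies under the lower end of that span. Between M06-2X/def2-TZVP and ωB97M-V/def2-TZVP the class's median move is small, -0.3 kcal/mol: on a next step of this class computed alike it is the allowance that counts: 0.9 kcal/mol around the barrier at M06-2X/def2-TZVP with the median added, as in eight of ten or more of these steps. This step's own sum, 77.8 kcal/mol, misses its barrier at ωB97M-V/def2-TZVP by 1.4 kcal/mol: more than the allowance; without the median added the miss is 1.7 kcal/mol; this step is one of the 194 steps counted.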